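`OC(O)C[CH2:8][N+:1]#[C-:4]`

C8-C4 and C8-N1 are the bonds to be made and broken in `OC(O)C[CH2:8][N+:1]#[C-:4]>>OC(O)C[CH2:8][C:4]#[N:1]`. The steps classed with this one are steps that start from one molecule, taken from a public data set and computed anew; they share one pattern of bonds with it: a carbon-carbon bond forms and a carbon-nitrogen bond breaks. The class takes in which changing bonds share an atom and leaves out all else in a structure; in size the members go up to 10 non-hydrogen atoms.

What is the reactant? It is an open chain of three carbons with an isocyano group on one end and two hydroxyl groups on the other. C8 is the methylene carbon at the isocyano end. It is bonded to N1, and N1 is joined by a triple bond to the terminal carbon C4. As drawn, N1 carries a formal positive charge and C4 a formal negative charge. A second methylene carbon stands between C8 and the carbon with the two hydroxyl groups, and that carbon bears one hydrogen.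

What happens at the reacting atoms? C8-N1 breaks and C8-C4 forms in the same step, and C8 passes from the nitrogen to the carbon of the group.

What is the product? It is the nitrile `[N:1]#[C:4][CH2:8]CC(O)O`. The new bond joins C8 to C4. C4 now bears C8 and the triple-bonded N1, N1 is a terminal nitrogen, and neither atom carries a formal charge.

Geometries from B3LYP-D3(BJ)/def2-SVP; on them electronic energies in the gas phase, barriers from the minimum at the reactant end of the path. The barrier of this step: 43.7 kcal/mol at B3LYP/def2-SVP; 43.6 kcal/mol at B3LYP-D3(BJ)/def2-SVP; the move, -0.1 kcal/mol. Eight of ten of the 155 steps of its class computed alike show a move between -0.3 kcal/mol and +0.8 kcal/mol, with a median of +0.3 kcal/mol: this step lies inside that span. Between B3LYP/def2-SVP and B3LYP-D3(BJ)/def2-SVP the class's median move is small, +0.3 kcal/mol: on a next step of this class computed alike it is the allowance that counts: 0.6 kcal/mol around the barrier at B3LYP/def2-SVP with the median added, as in eight of ten or more of these steps. For this step the sum of 43.7 kcal/mol and the median is 44.0 kcal/mol; the barrier at B3LYP-D3(BJ)/def2-SVP is 43.6 kcal/mol, 0.4 kcal/mol away, within the allowance; without the median the distance is 0.1 kcal/mol; on this step the median added makes the miss larger, not smaller. This step is one of the 155 steps counted.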